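`C[c:4]1[cH:9][c:5](N)[nH][cH:6]1`

The bonds to be made and reordered are C6-C5, C4-C6, C4-C9 and C5-C9, all within the one ring of `C[c:4]1[cH:9][c:5](N)[nH][cH:6]1>>C[C:4]1=[CH:9][C@:5]2(N)N[C@H:6]12`. In this step a carbon-carbon bond forms, an aromatic carbon-carbon bond becomes a double bond, two aromatic carbon-carbon bonds become single bonds and two aromatic carbon-nitrogen bonds become single bonds; the steps of its class, steps that start from one molecule, taken from two public data sets and computed anew, all share this pattern of bonds between the same elements. The class takes in which changing bonds share an atom and leaves out all else in a structure; in size the members go up to 9 non-hydrogen atoms. The reactant is a pyrrole: a five-membered aromatic ring of four carbons and one nitrogen, and that nitrogen bears a hydrogen. Going round the ring from the nitrogen, C6 carries a hydrogen, C4 a methyl group, C9 a hydrogen and C5 an amino group. C5 and C6 are the two carbons bonded to the ring nitrogen, and in the reactant they share no bond. C6-C5 forms across the ring, between these two carbons. C4-C6 drops to a single bond, C5-C9 drops to a single bond and C4-C9 rises to a double bond. The product is bicyclic: a three-membered ring of C5, C6 and the nitrogen shares the new bond with a four-membered ring of C4, C9, C5 and C6. C5 now bears the amino group, the nitrogen, C6 and C9, with no hydrogen; C6 bears its hydrogen, the nitrogen, C4 and C5. Both barriers are electronic energies in the gas phase, counted from the minimum at the reactant end of the path, on geometries from B3LYP-D3(BJ)/def2-SVP. This step's barrier reads 88.9 kcal/mol at B3LYP-D3(BJ)/def2-SVP and 86.7 kcal/mol at ωB97M-V/def2-TZVP, a move by -2.2 kcal/mol. In its class, 60 steps computed alike, the same change comes to -2.7 kcal/mol in the median and to between -3.5 kcal/mol and -1.8 kcal/mol in eight of ten: this step lies inside that span. For a next step of this class computed alike, add the class's median to its barrier at B3LYP-D3(BJ)/def2-SVP and allow 0.9 kcal/mol either way for the barrier at ωB97M-V/def2-TZVP: of the steps counted, eight of ten or more bear that out. Taken as it is, this step's barrier at B3LYP-D3(BJ)/def2-SVP misses the one at ωB97M-V/def2-TZVP by 2.2 kcal/mol; once the median is added the distance is 0.5 kcal/mol (the sum: 86.2 kcal/mol): within the allowance. This step is one of the 60 steps counted.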